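We start from the drawing: `CC(=O)N(C)[C@@H:5](C)[C:2](=O)[CH:3]=[N+:6]=[N-:9]>>CC(=O)N(C)[C@@H:5](C)[CH:3]=[C:2]=O.[N:6]#[N:9]`. C3 carries one hydrogen and the diazo group, with N6 bound to it and N9 at the end. C2 beside it is a carbonyl carbon. On its other side C2 holds C5, which bears a hydrogen, a methyl group and an amide nitrogen with its own methyl and acetyl groups. Reading across the arrow, C5-C2 breaks, C5-C3 forms and C3-N6 breaks, and C2-C3 rises to a double bond. The two nitrogens leave as dinitrogen, and C2 ends up as the central carbon of a ketene.

The step drawn here, read from left to right, is a Wolff rearrangement.

How high should the climb be? The forecaster reasoned that the barrier would depend on two things: how easily C3 lets go of dinitrogen and how willing C5 is to bridge C2 and C3. The forecaster argued that dinitrogen loss should cost energy because the conjugation with the carbonyl group would have to be given up. The forecaster expected a secondary carbon such as C5 to migrate readily. It reasoned that the lone pair on the amide nitrogen could still donate some electron density to the bridge, and that this would lower the barrier somewhat. The forecaster judged the step to be clearly downhill. It reasoned that the gain of the nitrogen triple bond and the ketene should outweigh the loss of a weak carbon-nitrogen bond.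

Now we fix the convention for the board: unless something else is named, an energy here is an electronic energy at ωB97M-V/def2-TZVP on geometries from B3LYP-D3(BJ)/def2-SVP in the gas phase, and a barrier is counted from the reactant at its lowest located minimum. The calculation finds a 37.0 kcal/mol barrier in electronic energy above the reactant at its lowest located minimum at ωB97M-V/def2-TZVP//B3LYP-D3(BJ)/def2-SVP in the gas phase. On the height of the climb, the blind forecast of 28.0 kcal/mol for the barrier in electronic energy above the reactant at its lowest located minimum at ωB97M-V/def2-TZVP//B3LYP-D3(BJ)/def2-SVP in the gas phase lies 9.0 kcal/mol under the calculated value.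

With the zero-point energy included, we write a 33.4 kcal/mol barrier in electronic energy with zero-point energy above the reactant at its lowest located minimum at ωB97M-V/def2-TZVP//B3LYP-D3(BJ)/def2-SVP in the gas phase. Enthalpy comes next, as a 33.9 kcal/mol barrier in enthalpy above the reactant at its lowest located minimum at ωB97M-V/def2-TZVP//B3LYP-D3(BJ)/def2-SVP in the gas phase. Moving to free energy, we have a 32.8 kcal/mol barrier in free energy (harmonic, 1 atm) above the reactant at its lowest located minimum at ωB97M-V/def2-TZVP//B3LYP-D3(BJ)/def2-SVP in the gas phase. Treating the low modes after Grimme, we arrive at a 32.9 kcal/mol barrier in free energy (low modes after Grimme, 1 atm) above the reactant at its lowest located minimum at ωB97M-V/def2-TZVP//B3LYP-D3(BJ)/def2-SVP in the gas phase. The standard state of a free energy for a dissolved species is a reference concentration at which every species is counted, in place of a reference pressure. On that footing the harmonic treatment gives a 32.8 kcal/mol barrier in free energy (harmonic, 1 M) above the reactant at its lowest located minimum at ωB97M-V/def2-TZVP//B3LYP-D3(BJ)/def2-SVP in the gas phase. The low-mode treatment gives a 32.9 kcal/mol barrier in free energy (low modes after Grimme, 1 M) above the reactant at its lowest located minimum at ωB97M-V/def2-TZVP//B3LYP-D3(BJ)/def2-SVP in the gas phase.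

Where does the step lead? We reach a reaction energy in electronic energy between the minima at the two ends of the path at ωB97M-V/def2-TZVP//B3LYP-D3(BJ)/def2-SVP in the gas phase that comes to -33.8 kcal/mol. We note a reaction energy in electronic energy between the minima at the two ends of the path at B3LYP-D3(BJ)/def2-SVP in the gas phase that comes to -23.2 kcal/mol. We then take a reaction energy in electronic energy between the separate, relaxed molecules of the two sides at ωB97M-V/def2-TZVP//B3LYP-D3(BJ)/def2-SVP in the gas phase that comes to -31.9 kcal/mol. The blind forecast of -26.0 kcal/mol for the reaction energy in electronic energy between the separate, relaxed molecules of the two sides at ωB97M-V/def2-TZVP//B3LYP-D3(BJ)/def2-SVP in the gas phase lies 5.9 kcal/mol over the calculated value.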